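Which bonds have to be made and broken in `Fc1c(F)c(F)c([C@H:1]2[CH:6]=[CH:8][CH2:9]2)c(F)c1F>>Fc1c(F)c(F)c(/[CH:1]=[CH:6]\[CH:8]=[CH2:9])c(F)c1F`? Reading the labels from one side to the other, C1-C9 breaks, and it is the one bond that does. No pair of atoms that stands apart in the reactant ends up joined by a new bond. The other three changes are changes of order between atoms that stay bonded: C1-C6 rises to a double bond, C8-C9 rises to a double bond, and C6-C8 drops to a single bond.

What surrounds these bonds in the reactant? The reactant is a cyclobutene with a pentafluorophenyl group on one ring carbon. Its ring has four members. C1 carries that group and one hydrogen, and it is bonded to C6 and C9, which makes it a stereocentre as drawn. C6 and C8 are the alkene carbons, each with one hydrogen. C9 is the methylene carbon, bonded to C8 and C1. The six-membered ring of the substituent bears a fluorine on each of its five free positions, and none of its bonds stands among those that change.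

What comes out? Opening the ring leaves a chain of four carbons running C1, C6, C8, C9. This chain is a diene, with its double bonds at C1-C6 and C8-C9 and the single bond C6-C8 between them. C9 is now a methylene end. C1, a stereocentre in the reactant, is an alkene carbon in the product, still bearing the pentafluorophenyl group and one hydrogen. As drawn, that group and the vinyl group on C6 stand cis across C1-C6.

How many steps does this take? The change from ring to diene is a single step, with one saddle point between the two minima.

How high is that saddle point?

Energies are electronic, at B3LYP-D3(BJ)/def2-SVP; the barrier is counted from the minimum at the reactant end of the path; each number in a solvent rests on single points at the gas-phase geometries and is set against the gas phase; 0.5 kcal/mol or less counts as about the same. The calculation finds a barrier of 35.9 kcal/mol in the gas phase for this ring opening. In acetonitrile the conductor-like model lowers the barrier by 0.3 kcal/mol and SMD raises it by 0.3 kcal/mol: both count as about the same as in the gas phase. In toluene the conductor-like model lowers the barrier by 0.1 kcal/mol and SMD raises it by 0.5 kcal/mol: both count as about the same as in the gas phase. Between the two solvents in the conductor-like model the barrier differs by 0.2 kcal/mol, which counts as about the same.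

Which atoms take part in the bond changes?

The charges are IAO charges. The labelled atoms are C1, C6, C8 and C9, the carbons of the cyclobutene ring as drawn: C1-C9 breaks, C1-C6 rises to a double bond, C8-C9 rises to a double bond, and C6-C8 drops to a single bond. At the transition state the labelled atoms bear about as much charge, signs aside, as at the reactant end of the path. Of every 100 steps computed alike whose labelled atoms bear about as much charge, signs aside, at the transition state, acetonitrile in the conductor-like model lowers the barrier in 55, leaves it about the same in 33 and raises it in 12: this step is one of the 33 with about the same barrier; in SMD acetonitrile leaves this step's barrier about the same.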